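How high is the barrier of this step, when one saddle point can be quoted as several different numbers?

Let us begin with the reaction as drawn: `C=C[N:1]=[N+:5]=[N-:8].c1coc(C[C:3]#[CH:7])n1>>C=C[n:1]1[n:5][n:8][c:3](Cc2ncco2)[cH:7]1`. On the azide, N1 carries a vinyl group. On the alkyne, C7 is the terminal carbon with its hydrogen, and C3 carries a methylene group that leads to an oxazole ring. N1-C7 and N8-C3 form, so a triazole ring closes. As drawn, from left to right, this step is a 1,3-dipolar cycloaddition of an azide to an alkyne.

The forecaster reasoned that the vinyl group would perturb the azide only weakly. It reasoned that the methylene spacer would insulate the oxazole from the alkyne, so the triple bond should behave like that of a simple terminal alkyne. The forecaster concluded that the barrier should be typical of an uncatalysed azide-alkyne addition. The forecaster expected a strongly exothermic reaction because the triple bond and the azide pi system would become a triazole ring.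

Now we need a common footing for the numbers. The setting, unless another is named: electronic energy, ωB97M-V/def2-TZVP//B3LYP-D3(BJ)/def2-SVP, the gas phase, with a barrier measured from the separated molecules. On that footing the calculation gives a 20.1 kcal/mol barrier in electronic energy above the separated molecules at ωB97M-V/def2-TZVP//B3LYP-D3(BJ)/def2-SVP in the gas phase. The blind forecast of 23.0 kcal/mol for the barrier in electronic energy above the separated molecules at ωB97M-V/def2-TZVP//B3LYP-D3(BJ)/def2-SVP in the gas phase was 2.9 kcal/mol too high.

Next, keep the saddle point and change the kind of energy. With zero-point energy included, the calculation has a 20.6 kcal/mol barrier in electronic energy with zero-point energy above the separated molecules at ωB97M-V/def2-TZVP//B3LYP-D3(BJ)/def2-SVP in the gas phase. In enthalpy the figure is a 20.4 kcal/mol barrier in enthalpy above the separated molecules at ωB97M-V/def2-TZVP//B3LYP-D3(BJ)/def2-SVP in the gas phase. Free energy brings a 31.5 kcal/mol barrier in free energy (harmonic, 1 atm) above the separated molecules at ωB97M-V/def2-TZVP//B3LYP-D3(BJ)/def2-SVP in the gas phase.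

The treatment of low modes after Grimme places each vibration's entropy between that of a harmonic oscillator and that of a free rotor, closer to the rotor the softer the vibration, while zero-point energy and enthalpy stay harmonic. This treatment yields a 33.1 kcal/mol barrier in free energy (low modes after Grimme, 1 atm) above the separated molecules at ωB97M-V/def2-TZVP//B3LYP-D3(BJ)/def2-SVP in the gas phase.

The standard state comes last. The harmonic treatment then shows a 29.6 kcal/mol barrier in free energy (harmonic, 1 M) above the separated molecules at ωB97M-V/def2-TZVP//B3LYP-D3(BJ)/def2-SVP in the gas phase. The low-mode treatment shows a 31.2 kcal/mol barrier in free energy (low modes after Grimme, 1 M) above the separated molecules at ωB97M-V/def2-TZVP//B3LYP-D3(BJ)/def2-SVP in the gas phase.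

Now return to electronic energy and vary the method. Level after level on the same structures (the saddle point and the minima on both sides, from B3LYP-D3(BJ)/def2-SVP), the barrier in electronic energy above the separated molecules in the gas phase reads 13.8 kcal/mol at B3LYP-D3(BJ)/def2-SVP, 17.6 kcal/mol at B3LYP/6-31G(d), 13.8 kcal/mol at PBE0-D3(BJ)/def2-SVP, 22.0 kcal/mol at ωB97X-D/def2-TZVP and 20.1 kcal/mol at ωB97M-V/def2-TZVP. Taken one at a time, with B3LYP-D3(BJ)/def2-SVP as the reference, B3LYP/6-31G(d)//B3LYP-D3(BJ)/def2-SVP gives a barrier, counted from the separated molecules, that is 3.8 kcal/mol higher, in electronic energy in the gas phase. Next, with B3LYP-D3(BJ)/def2-SVP as the reference, ωB97X-D/def2-TZVP//B3LYP-D3(BJ)/def2-SVP gives a barrier, counted from the separated molecules, that is 8.2 kcal/mol higher, in electronic energy in the gas phase. Then, from B3LYP-D3(BJ)/def2-SVP to PBE0-D3(BJ)/def2-SVP//B3LYP-D3(BJ)/def2-SVP the barrier, counted from the separated molecules, moves by 0.0 kcal/mol: the two values count as about the same; both barriers are in electronic energy in the gas phase.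

Where does the step lead? The path ends with a -70.3 kcal/mol reaction energy in electronic energy between the minima at the two ends of the path at ωB97M-V/def2-TZVP//B3LYP-D3(BJ)/def2-SVP in the gas phase. The geometry's method gives a -68.9 kcal/mol reaction energy in electronic energy between the minima at the two ends of the path at B3LYP-D3(BJ)/def2-SVP in the gas phase. The free molecules show a -75.2 kcal/mol reaction energy in electronic energy between the separate, relaxed molecules of the two sides at ωB97M-V/def2-TZVP//B3LYP-D3(BJ)/def2-SVP in the gas phase. The blind forecast of -62.0 kcal/mol for the reaction energy in electronic energy between the separate, relaxed molecules of the two sides at ωB97M-V/def2-TZVP//B3LYP-D3(BJ)/def2-SVP in the gas phase was 13.2 kcal/mol too high.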